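`C=[N:1][C:5]1=[N:4][CH2:9]1.N=[C:2]=[O:6]`

On seeing the two structures, the forecaster thought of a nucleophile meeting an electrophile. It reasoned that N1 would attack C2 of the cumulene. The forecaster pictured O6 then reaching for the saturated ring carbon C9 and displacing it from N4. It expected the step to release much energy, and it argued that this should push the saddle point toward the reactant side. Against that, the forecaster reasoned that C9 would have to be pulled away from N4 while O6 was still distant. It judged that moving a saturated carbon between two heteroatoms within a cyclic array should carry a cost. From these two pulls the forecaster concluded that the saddle point would be central. The forecaster guessed a barrier on the same reasoning, and it guessed a stretched C9-N4 contact beside a C9-O6 contact that should still be long.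

The drawn structures fix the frame in which these guesses are tested. As for the names used below, partner A is `N=[C:2]=[O:6]`, which bears C2 and O6, and partner B is `C=[N:1][C:5]1=[N:4][CH2:9]1`, which bears N1, N4, C5 and C9. The whole step is written `C=[N:1][C:5]1=[N:4][CH2:9]1.N=[C:2]=[O:6]>>[H]/N=[C:2](\[O:6][CH2:9][C:5]#[N:4])[N:1]=C`. In partner B a three-membered ring holds C5, N4 and C9, and N1 stands outside that ring on C5. Two bonds form, C2-N1 and C9-O6. Two bonds break, C9-N4 and N1-C5. The ring is thereby opened, and C5 and N4 remain as the cyano group of `[H]/N=[C:2](/[N:1]=C)[O:6][CH2:9][C:5]#[N:4]`, with C9 carried over to O6. At the saddle point the reacting atoms form a ring of six atoms.

The transfer of C9 is the natural place to begin with the geometry. On the side that C9 leaves, the optimised structures show a C9-N4 distance of 1.54 Å at the reactant end of the path and a C9-N4 distance of 2.11 Å at the transition state. For this contact, the forecast of 1.95 Å for C9-N4 was 0.16 Å too short. On the side that C9 approaches, the saddle point has a C9-O6 distance of 2.18 Å, to be set beside a C9-O6 distance of 1.42 Å at the product end of the path. The blind forecast of 2.05 Å for C9-O6 at the transition state was 0.13 Å too short, which counts as a hit.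

The other two bonds meet at N1. The new bond there appears with a C2-N1 distance of 1.57 Å, while the bond to the ring carbon shows an N1-C5 distance of 1.46 Å.

Distances alone do not tell how much of each change has been made, and bond orders are the tool for that question. A word on definitions: the bond orders are of Wiberg's kind, in the IAO basis and the charges are IAO charges, at B3LYP-D3(BJ)/def2-SVP. By this count C2-N1 has made 71% of its change in bond order at the transition state, and C9-O6 has made 25% of its change in bond order. For the two breaking bonds, C9-N4 has made 43% of its change in bond order, and N1-C5 has made 24% of its change in bond order. Over the set, the four forming and breaking bonds have made 41% of their change in bond order on average. The same analysis yields a synchronicity of 0.73 at the transition state, and along the path the bonds change in one stage. Regarding the place of the saddle point between the two ends, the blind forecast that the transition state would be central holds: the transition state is central.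

Charge moves between the partners as well: partner A has taken up 0.40 e of charge at the transition state.

What remains is the height of the saddle point. By way of convention, the level is ωB97M-V/def2-TZVP//B3LYP-D3(BJ)/def2-SVP in the gas phase and the energies are given in electronic energy, unless something else is named; a barrier is counted from the separated molecules. At the level of the geometry, a decomposition is available: the 46.7 kcal/mol of electronic energy to distort partner A, the 32.4 kcal/mol of electronic energy to distort partner B and the electronic interaction energy of -45.8 kcal/mol between them add up to the barrier of 33.3 kcal/mol in electronic energy above the separated molecules at B3LYP-D3(BJ)/def2-SVP in the gas phase. The refined single-point energy leads to a barrier in electronic energy above the separated molecules at ωB97M-V/def2-TZVP//B3LYP-D3(BJ)/def2-SVP in the gas phase that comes to 40.0 kcal/mol. Set against this value, the blind forecast of 27.0 kcal/mol for the barrier in electronic energy above the separated molecules at ωB97M-V/def2-TZVP//B3LYP-D3(BJ)/def2-SVP in the gas phase was 13.0 kcal/mol too low.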